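`COC(=O)[CH:3]=[N+:4]=[N-:6].O=C(C(F)(F)F)[C:2]1=[CH:9]CCC1`

The ring in which the bonds change has five atoms: C3, N4 and N6 of the diazo compound, C2 and C9 of the alkene. Drawn in full, the step is `COC(=O)[CH:3]=[N+:4]=[N-:6].O=C(C(F)(F)F)[C:2]1=[CH:9]CCC1>>COC(=O)[C@@H:3]1[N:4]=[N:6][C@:2]2(C(=O)C(F)(F)F)CCC[C@H:9]12`. The step drawn here, read from left to right, is a 1,3-dipolar cycloaddition of a diazo compound to an alkene.

On the left, C3 carries the ester group and one hydrogen and is joined to N4, which bears a positive formal charge; N6, joined only to N4, bears the negative one. In the alkene, C2 carries a carbonyl group that ends in a trifluoromethyl group, C9 carries one hydrogen, and three methylene groups link C9 back to C2. Two bonds form, C3-C9 and N6-C2, so the chain C3, N4, N6 closes onto the two alkene carbons. Which atoms end up bonded to which is fixed by the drawing: C3 to C9 and N6 to C2, with N4 between C3 and N6 in the new ring. C3-N4 drops to a single bond, and C9-C2 drops to a single bond. The product as drawn holds two fused rings that share C9-C2, carries no formal charges, and has stereocentres at C3, C2 and C9.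

How high the path climbs, and where along it the transition state stands, are left to the calculation, and following these atoms takes two conventions. The setting, unless another is named: electronic energy, B3LYP-D3(BJ)/def2-SVP, the gas phase, with a barrier measured from the complex of the two partners. The charges are IAO charges and the bond orders are of Wiberg's kind, in the IAO basis.

The pairs to watch are C3 with C9 and N6 with C2: the point at 2% of the stretch of the path in which the bonds change has an electronic energy at B3LYP-D3(BJ)/def2-SVP in the gas phase of 6.7 kcal/mol above the complex of the two partners, with 2.56 Å for C3-C9 (bond order 0.08), 2.70 Å for N6-C2 (0.03).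

Where on the path does the transition state lie? The transition state is reached at 36% of the stretch of the path in which the bonds change. What separates C3 from C9, and N6 from C2, at that point? The point at 36% of the stretch of the path in which the bonds change has an electronic energy at B3LYP-D3(BJ)/def2-SVP in the gas phase of 15.9 kcal/mol above the complex of the two partners, with 2.09 Å for C3-C9 (bond order 0.44), 2.39 Å for N6-C2 (0.23). How high does the transition state stand? The calculation finds a barrier that comes to 15.9 kcal/mol in electronic energy above the complex of the two partners at B3LYP-D3(BJ)/def2-SVP in the gas phase. Beside it stands a barrier that comes to 18.1 kcal/mol in electronic energy above the complex of the two partners at ωB97M-V/def2-TZVP//B3LYP-D3(BJ)/def2-SVP in the gas phase. Is this transition state early or late? Early or late is judged here by the bond orders: on average the two forming bonds have come 35% of their way at the transition state (early under 40%, late over 60%), which makes it early; the place on the way, in per cent of the stretch, is a second measure. The path has a single stage.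

Beyond the transition state, the bonds to read are C3-C9 and N6-C2: the point at 50% of the stretch of the path in which the bonds change has an electronic energy at B3LYP-D3(BJ)/def2-SVP in the gas phase of 12.5 kcal/mol above the complex of the two partners, with 1.90 Å for C3-C9 (bond order 0.67), 2.28 Å for N6-C2 (0.36). From the point at 50% of that stretch the energy has 26.1 kcal/mol yet to fall to the minimum at the product end of the path. For the step, the calculation gives a -13.6 kcal/mol reaction energy in electronic energy between the minima at the two ends of the path at B3LYP-D3(BJ)/def2-SVP in the gas phase. With the geometries unchanged, a better level, ωB97M-V/def2-TZVP, gives this step a reaction energy of -21.8 kcal/mol.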